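`C[S@:5](=[O:2])[CH2:7][CH2:6]C(F)(F)C(F)(F)F`

A: Start with the drawing. S5 carries a methyl group, the oxygen O2 and the methylene carbon C7. C7 is joined to C6, and C6 bears H6 and a perfluoroethyl group.

B: What changes between the two sides?

A: The step as drawn is `C[S@:5](=[O:2])[CH2:7][CH2:6]C(F)(F)C(F)(F)F>>C[S:5][OH:2].FC(F)(F)C(F)(F)[CH:6]=[CH2:7]`.

As drawn, from left to right, this step is a sulfoxide syn elimination.

B: Which bonds are involved?

A: The H6-O2 bond forms, while H6-C6 and C7-S5 break. C6-C7 rises to a double bond, S5-O2 drops to a single bond, and the two products are a sulfenic acid and a fluorinated alkene.

B: What would one expect from these structures, looking at the climb?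

A: The forecaster reasoned that H6 would take on protic character on its way to O2. It expected the perfluoroethyl group on C6 to acidify H6 and ease the transfer, so the barrier should come out lower than with a plain alkyl group in that place.

B: And the balance of the whole step?

A: The forecaster judged that the bonds lost and gained would leave the products uphill of the reactant, and it expected the electron-poor alkene to give no help.

B: Before any energy, let us agree on the convention.

A: Agreed: what follows is electronic energy at ωB97M-V/def2-TZVP on geometries from B3LYP-D3(BJ)/def2-SVP in the gas phase wherever nothing else is named, with each barrier counted from the reactant at its lowest located minimum.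

B: How high is the saddle point, then?

A: The calculation finds a barrier of 32.7 kcal/mol in electronic energy above the reactant at its lowest located minimum at ωB97M-V/def2-TZVP//B3LYP-D3(BJ)/def2-SVP in the gas phase.

The blind forecast of 25.0 kcal/mol for the barrier in electronic energy above the reactant at its lowest located minimum at ωB97M-V/def2-TZVP//B3LYP-D3(BJ)/def2-SVP in the gas phase lies 7.7 kcal/mol under the calculated value.

B: Now go through the kinds of energy. What comes with the zero-point term?

A: Next comes a barrier of 28.6 kcal/mol in electronic energy with zero-point energy above the reactant at its lowest located minimum at ωB97M-V/def2-TZVP//B3LYP-D3(BJ)/def2-SVP in the gas phase.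

B: And the enthalpy?

A: The enthalpy of activation is the enthalpy of the saddle point minus that of the reactant, with zero-point energy and thermal motion included. Here the step has a barrier of 28.6 kcal/mol in enthalpy above the reactant at its lowest located minimum at ωB97M-V/def2-TZVP//B3LYP-D3(BJ)/def2-SVP in the gas phase.

B: Free energy, with harmonic modes?

A: That treatment yields a barrier of 29.0 kcal/mol in free energy (harmonic, 1 atm) above the reactant at its lowest located minimum at ωB97M-V/def2-TZVP//B3LYP-D3(BJ)/def2-SVP in the gas phase.

Going from electronic energy to free energy (harmonic, 1 atm) at B3LYP-D3(BJ)/def2-SVP in the gas phase lowers the barrier, counted from the reactant at its lowest located minimum, by 3.7 kcal/mol.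

B: What about the low modes?

A: Grimme's treatment brings a barrier of 28.8 kcal/mol in free energy (low modes after Grimme, 1 atm) above the reactant at its lowest located minimum at ωB97M-V/def2-TZVP//B3LYP-D3(BJ)/def2-SVP in the gas phase.

B: And the standard state?

A: The harmonic treatment there has a barrier of 29.0 kcal/mol in free energy (harmonic, 1 M) above the reactant at its lowest located minimum at ωB97M-V/def2-TZVP//B3LYP-D3(BJ)/def2-SVP in the gas phase. Grimme's treatment there has a barrier of 28.8 kcal/mol in free energy (low modes after Grimme, 1 M) above the reactant at its lowest located minimum at ωB97M-V/def2-TZVP//B3LYP-D3(BJ)/def2-SVP in the gas phase.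

B: From where else can the count start?

A: The path has a zero of its own, and it carries a barrier of 32.2 kcal/mol in electronic energy above the minimum at the reactant end of the path at ωB97M-V/def2-TZVP//B3LYP-D3(BJ)/def2-SVP in the gas phase.

B: Where does the step lead?

A: The path shows a reaction energy of 7.8 kcal/mol in electronic energy between the minima at the two ends of the path at B3LYP-D3(BJ)/def2-SVP in the gas phase. It also shows a reaction energy of 17.1 kcal/mol in electronic energy between the minima at the two ends of the path at ωB97M-V/def2-TZVP//B3LYP-D3(BJ)/def2-SVP in the gas phase. The products have a reaction energy of 21.1 kcal/mol in electronic energy between the separate, relaxed molecules of the two sides at ωB97M-V/def2-TZVP//B3LYP-D3(BJ)/def2-SVP in the gas phase.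

The blind forecast of 10.0 kcal/mol for the reaction energy in electronic energy between the separate, relaxed molecules of the two sides at ωB97M-V/def2-TZVP//B3LYP-D3(BJ)/def2-SVP in the gas phase lies 11.1 kcal/mol under the calculated value.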